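On the ylide side of `C[C:8]#[N+:2][CH2-:4].C[C:1](C(F)(F)F)=[CH2:5]>>C[C:8]1=[N:2][CH2:4][C@@:1](C)(C(F)(F)F)[CH2:5]1`, a methyl group sits on C8, and C8 is joined to N2, which carries the formal positive charge; N2 is in turn bonded to C4, a methylene end that carries the formal negative charge. On the alkene side, C1 bears a methyl group and a trifluoromethyl group, and its neighbour C5 is a methylene end with two hydrogens. Taken alone, the ylide is `[CH2-][N+]#CC` and the alkene is `C=C(C)C(F)(F)F`.

The step drawn here, read from left to right, is a 1,3-dipolar cycloaddition of a nitrile ylide to an alkene.

Two bonds form, C8-C5 and C4-C1, while C5-C1 drops to a single bond and C8-N2 drops from a triple to a double bond. Each new bond joins one terminus of the ylide to one terminus of the alkene: the methyl-bearing C8 meets the methylene carbon C5, and the methylene carbon C4 meets C1, which holds both substituents. Each new bond therefore links a substituted carbon to a methylene carbon. The product, `C[C:8]1=[N:2][CH2:4][C@@:1](C)(C(F)(F)F)[CH2:5]1`, is a five-membered ring with one nitrogen atom. In it, C1 has four carbon neighbours, the methyl group still sits on C8, and N2 carries no formal charge.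

The drawings stop at the two sides of the arrow, so the account of what lies between them has to come from the calculation. Unless something else is named, an energy here is an electronic energy at B3LYP-D3(BJ)/def2-SVP in the gas phase, and a barrier is counted from the complex of the two partners. Bond orders are Wiberg bond orders in the IAO basis.

Where does the transition state lie? The transition state lies at 37% of the stretch of the path in which the bonds change. How long are C8-C5 and C4-C1 at that saddle point, and what is the energy there? 37% into the stretch of the path in which the bonds change, the electronic energy at B3LYP-D3(BJ)/def2-SVP in the gas phase stands at 4.9 kcal/mol above the complex of the two partners; C8-C5 is 2.40 Å long (bond order 0.24), C4-C1 is 2.62 Å long (0.18). How far have the bond changes come at this saddle point, as opposed to its place on the way? Judged by how far the bond changes have come at the transition state, 20% on average (under 40% early, over 60% late), the transition state is early; the per cent of the stretch says where it lies on the way, which is another measure. How high is the barrier to joining these termini? The calculation gives a barrier of 4.9 kcal/mol in electronic energy above the complex of the two partners at B3LYP-D3(BJ)/def2-SVP in the gas phase. Beside it stands a barrier of 6.9 kcal/mol in electronic energy above the complex of the two partners at ωB97M-V/def2-TZVP//B3LYP-D3(BJ)/def2-SVP in the gas phase.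

The path has a single stage. Beyond the saddle point, the atoms to watch are again C8 and C5, C4 and C1, the pairs that close the ring. 74% into the stretch of the path in which the bonds change, the electronic energy at B3LYP-D3(BJ)/def2-SVP in the gas phase stands at 17.7 kcal/mol below the complex of the two partners; C8-C5 is 1.93 Å long (bond order 0.77), C4-C1 is 2.10 Å long (0.68).

At 74% of that stretch the path is not yet at its end: the energy there lies 51.6 kcal/mol above the minimum at the product end of the path. The step has a reaction energy in electronic energy between the minima at the two ends of the path at B3LYP-D3(BJ)/def2-SVP in the gas phase that comes to -69.3 kcal/mol. For steps of this kind the more reliable ωB97M-V/def2-TZVP puts the reaction energy about 8 kcal/mol lower than B3LYP-D3(BJ)/def2-SVP does, which would make it about -77 kcal/mol for this step.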